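`CC(=O)[N-:3]/[N+:4](C)=[N:2]/C.C[C:6]#[CH:7]>>CC(=O)[N:3]1[N:4](C)[N:2](C)[C:6](C)=[CH:7]1`

`CC(=O)[N-:3]/[N+:4](C)=[N:2]/C.FC(F)[C:6]#[CH:7]>>CC(=O)[N:3]1[N:4](C)[N:2](C)[C:6](C(F)F)=[CH:7]1`

The two reactions drawn here belong to one class: read from left to right, each is a 1,3-dipolar cycloaddition of an azimine to an alkyne.

The methyl member and the difluoromethyl member share one azimine, a chain of three nitrogens running N3-N4-N2. N3 carries a formal negative charge and an acetyl group, N4 carries a formal positive charge and a methyl group, and N2, joined to N4 by a double bond, carries a methyl group. The partner in each member is a terminal alkyne, with a triple bond C6-C7 and a hydrogen on C7. In both members two bonds form, N2-C6 and N3-C7, and no bond is drawn as breaking. N2-N4 drops to a single bond, and C6-C7 becomes a double bond. The formal charges on N3 and N4 disappear in the drawing. The one group that differs stands on C6, an atom of the new N2-C6 bond: a methyl group in the methyl member, a difluoromethyl group in the difluoromethyl member. Each product is a neutral ring of five atoms, N3, N4, N2, C6 and C7, with the acetyl group on N3, methyl groups on N4 and N2, and the varied group on C6.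

Gaps of 1.0 kcal/mol or less are left uncalled; both levels are asked on one set of geometries, optimised at B3LYP-D3(BJ)/def2-SVP; the numbers compared are electronic energies in the gas phase; a barrier means, for both members, the height above the separated molecules.

The methyl member's barrier stands at 8.2 kcal/mol and the difluoromethyl member's at 2.3 kcal/mol at B3LYP-D3(BJ)/def2-SVP: the two lie 5.9 kcal/mol apart, and the difluoromethyl member has the lower barrier.

The methyl member comes to a barrier of 13.2 kcal/mol at B3LYP-D3(BJ)/def2-TZVP, the difluoromethyl member to one of 8.2 kcal/mol, a gap of 5.0 kcal/mol with the difluoromethyl member as the lower.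

Going from B3LYP-D3(BJ)/def2-SVP to B3LYP-D3(BJ)/def2-TZVP, the barrier of the methyl member moves by +5.0 kcal/mol, that of the difluoromethyl member by +5.9 kcal/mol; taken as the difluoromethyl member's barrier less the methyl member's, the gap is -5.9 kcal/mol at B3LYP-D3(BJ)/def2-SVP and -5.0 kcal/mol at B3LYP-D3(BJ)/def2-TZVP, a move of 0.9 kcal/mol.

With 532 pairs of 359 reactions of this class counted, by size, the median move is 5.1 kcal/mol for a barrier and 0.6 kcal/mol for a gap, and eight gaps of ten move by 1.4 kcal/mol or less; 355 of the pairs have a gap that is called at B3LYP-D3(BJ)/def2-SVP: at B3LYP-D3(BJ)/def2-TZVP the order is kept in 311 of these, turned round in none and too close to call in 44; this pair is one of those counted.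

With a further pair of the class in view, the estimate of the gap at B3LYP-D3(BJ)/def2-TZVP is the gap at B3LYP-D3(BJ)/def2-SVP, to within 1.4 kcal/mol in eight cases of ten; a barrier by itself moves by 5.1 kcal/mol in the median, at least twice as far as a gap (0.6 kcal/mol); how true either level is lies outside these numbers.

Worked on this pair: a move of 0.9 kcal/mol, within the 1.4 kcal/mol that eight of ten keep; the order of the two holds, with the difluoromethyl member the lower at B3LYP-D3(BJ)/def2-SVP as at B3LYP-D3(BJ)/def2-TZVP.

How often such an estimate holds was counted on some computed cases of the class; for further cases it may hold less often.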